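Class, here is today's case, so look at the structures before anything else: `O(C(=O)N(CCn1cnc2c(N)ncnc21)C[C:4]([O-:2])=O)C(C)(C)C.[CH3:9][Cl:5]>>n1(CCN(C(OC(C)(C)C)=O)C[C:4]([O:2][CH3:9])=O)cnc2c1ncnc2N.[Cl-:5]`. The forecaster thought of a single backside displacement at a methyl carbon the moment these structures appeared. It reasoned that O2 would attack C9 and push out chloride. Read the drawing yourself and you see that O2 carries the formal negative charge, that C9 is the methyl carbon bearing Cl5, that O2-C9 forms and that C9-Cl5 breaks.

How high should the barrier be? The forecaster reasoned that a bare anion should be unusually reactive. It argued that an attraction between anion and dipole should pull the partners together ahead of the barrier. The forecaster judged the carboxylate a weak nucleophile for an anion, since it pictured the charge shared over two oxygens. The forecaster expected a saddle point lying above the separate molecules. It reasoned that the large adenine-bearing framework could help carry diffuse charge at the saddle point. It thought that the carboxylate's own carbon-hydrogen and amino groups might shelter the charge, and that this shelter would be partly given up on attack. The forecaster concluded that these two effects would roughly offset each other.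

And what should you look for in the lengths? The forecaster judged the saddle point to be somewhat early. It expected a moderate stretch of C9-Cl5, with chloride substantially bound. It expected O2-C9 to stay well beyond a finished ester single bond.

Now let us turn to the calculation. As drawn, the step is a substitution of halide by a carboxylate. Behind both geometries and energies stands OrbMol v2, which is a neural network potential. Values are gas-phase electronic energy, measured from the separate molecules, unless said otherwise.

How high, then, is the saddle point? The calculation arrives at a 6.8 kcal/mol barrier, and the blind forecast of 6.0 kcal/mol for the barrier ended up 0.8 kcal/mol too low. The path was followed from one initial conformer.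

Next, the shape around the methyl carbon. The saddle point has an angle O2-C9-Cl5 of 176° in the transition structure. Bond orders (Wiberg) and charges were computed with GFN2-xTB. How far have the bonds changed there? The optimised structure carries an O2-C9 bond order of 0.36 in the transition state, a C9-Cl5 bond order of 0.51 and a C4-O2 bond order of 1.40.

Now the lengths, one bond at a time. Take the bond to chlorine, where you see C9-Cl5 measuring 1.81 Å at the path's start and then C9-Cl5 measuring 2.26 Å at the transition state. The guess of 2.14 Å for C9-Cl5 was 0.12 Å too short. And the bond to oxygen? Here you have O2-C9 measuring 1.42 Å at the end of the path beside O2-C9 at 1.99 Å in the transition state. The forecast of 1.98 Å for O2-C9 proved 0.01 Å too short. The potential imitates ωB97M-V/def2-TZVPD.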